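Which bonds have to be made and broken in this reaction, `CC=[C:2]=[O:5].C[C:3](F)=[C:7]=O>>C/C=[C:2]1/[O:5][C:7](=O)[C@:3]1(C)F`? The step drawn here, read from left to right, is a [2+2] cycloaddition of two ketenes to a 4-alkylidene beta-lactone (the diketene type). Two bonds have to be made, C3-C2 and C7-O5. Now look at each partner in turn. The left one, `CC=[C:2]=[O:5]`, is methylketene: C2 is its central ketene carbon, double-bonded to O5 on one side and, on the other, to a carbon that bears a methyl group and a hydrogen. The right one, `C[C:3](F)=[C:7]=O`, is a ketene too. Its central carbon is C7, which carries an oxygen with no label, and its terminal carbon is C3, which bears a methyl group and a fluorine atom.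

Where do the new bonds go? The terminal carbon of the fluorinated ketene meets the central carbon of methylketene: C3-C2 forms. The oxygen of methylketene meets the central carbon of the fluorinated ketene: C7-O5 forms. And what is broken? No pair of atoms comes apart: C3-C7 drops to a single bond and C2-O5 drops to a single bond, so each of these pairs stays joined. The double bond from C2 to its methyl-bearing carbon stays as drawn, and so does the double bond from C7 to its unlabelled oxygen.

What is new in the product, `C/C=[C:2]1/[O:5][C:7](=O)[C@:3]1(C)F`? A four-membered ring of C2, O5, C7 and C3. C7 is now the lactone carbonyl carbon, O5 is the ring oxygen, C2 bears the exocyclic double bond, and C3 is a stereocentre with its methyl group, its fluorine atom and two ring bonds.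

The geometries come from B3LYP-D3(BJ)/def2-SVP; the barriers, electronic energies in the gas phase, count from the separated molecules. The barrier of this step: 18.9 kcal/mol at M06-2X/def2-TZVP; 17.3 kcal/mol at ωB97M-V/def2-TZVP; the move, -1.6 kcal/mol. In its class, 266 steps computed alike, the same change comes to -0.9 kcal/mol in the median and to between -1.8 kcal/mol and -0.3 kcal/mol in eight of ten: this step lies inside that span. In eight of ten or more of these steps the class's median, added to the barrier at M06-2X/def2-TZVP, gave the barrier at ωB97M-V/def2-TZVP to within 0.9 kcal/mol: on a next step of the class computed alike allow for that much. This step's own sum, 18.0 kcal/mol, misses its barrier at ωB97M-V/def2-TZVP by 0.7 kcal/mol: within the allowance.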